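Start with the bonds that must change in `CC(=O)N(C)[C:2]1=[C:1](C)[CH2:3][S@@:7](=O)[O:4][CH2:6]1>>CC(=O)N(C)[C:2]([C:1](C)=[CH2:3])=[CH2:6].O=[S:7]=[O:4]`. Two bonds break, C3-S7 and C6-O4. What happens to the rest of the skeleton? C1-C2 drops to a single bond, C3-C1 rises to a double bond, C2-C6 rises to a double bond, and O4-S7 gains double-bond character. You can read the ring straight off the left side: C2, C1, C3, S7, O4 and C6, six atoms as drawn. C1 carries a methyl group, and C2 carries a nitrogen with a methyl and an acetyl group. On the right you find the open diene and sulfur dioxide, which keeps S7 and O4.

The step drawn here, read from left to right, is a retro-hetero-Diels-Alder loss of sulfur dioxide from a sultine to a diene.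

The saddle point and the minima on both sides were optimised at B3LYP-D3(BJ)/def2-SVP, and every other level you meet here is a single point on those geometries. At that saddle point the reacting atoms form a ring of six atoms, and the transition state is exo. Two things are open. How far does each other level shift the barrier from the geometry's own level? And what barrier does each level then give? For the numbers, the level is B3LYP-D3(BJ)/def2-SVP in the gas phase, the energies are given in electronic energy and a barrier is counted from the reactant at its lowest located minimum, unless something else is named.

Begin with the two levels whose names open like the geometry's own. Set against B3LYP-D3(BJ)/def2-SVP, B3LYP/def2-SVP//B3LYP-D3(BJ)/def2-SVP moves the barrier, counted from the reactant at its lowest located minimum, by 0.6 kcal/mol: the two values count as about the same; both barriers are in electronic energy in the gas phase. The second of them carries another basis set. Set against B3LYP-D3(BJ)/def2-SVP, B3LYP-D3(BJ)/6-31G(d)//B3LYP-D3(BJ)/def2-SVP lowers the barrier, counted from the reactant at its lowest located minimum, by 1.1 kcal/mol; both barriers are in electronic energy in the gas phase.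

Now take the three levels with other names in front. What does the first of them do? Set against B3LYP-D3(BJ)/def2-SVP, M06-2X/def2-TZVP//B3LYP-D3(BJ)/def2-SVP raises the barrier, counted from the reactant at its lowest located minimum, by 4.9 kcal/mol; both barriers are in electronic energy in the gas phase. And the second? Set against B3LYP-D3(BJ)/def2-SVP, PBE0-D3(BJ)/def2-TZVP//B3LYP-D3(BJ)/def2-SVP raises the barrier, counted from the reactant at its lowest located minimum, by 1.5 kcal/mol; both barriers are in electronic energy in the gas phase. And the third? Set against B3LYP-D3(BJ)/def2-SVP, ωB97X-D/def2-SVP//B3LYP-D3(BJ)/def2-SVP raises the barrier, counted from the reactant at its lowest located minimum, by 8.5 kcal/mol; both barriers are in electronic energy in the gas phase.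

Now the barriers themselves, in the same order of levels. The barrier in electronic energy above the reactant at its lowest located minimum in the gas phase, always with the saddle point and the minima on both sides as optimised at B3LYP-D3(BJ)/def2-SVP, comes to 25.0 kcal/mol at B3LYP-D3(BJ)/def2-SVP, 24.4 kcal/mol at B3LYP/def2-SVP, 23.9 kcal/mol at B3LYP-D3(BJ)/6-31G(d), 29.9 kcal/mol at M06-2X/def2-TZVP, 26.5 kcal/mol at PBE0-D3(BJ)/def2-TZVP and 33.5 kcal/mol at ωB97X-D/def2-SVP.

And the reaction energies, level by level? Your list opens with an 18.1 kcal/mol reaction energy at B3LYP-D3(BJ)/def2-SVP in the gas phase, in electronic energy, between the separate, relaxed molecules of the two sides. Beside it stand a 10.7 kcal/mol reaction energy at B3LYP/def2-SVP//B3LYP-D3(BJ)/def2-SVP in the gas phase, in electronic energy, between the separate, relaxed molecules of the two sides and a 16.2 kcal/mol reaction energy at B3LYP-D3(BJ)/6-31G(d)//B3LYP-D3(BJ)/def2-SVP in the gas phase, in electronic energy, between the separate, relaxed molecules of the two sides. The remaining three are a 12.8 kcal/mol reaction energy at M06-2X/def2-TZVP//B3LYP-D3(BJ)/def2-SVP in the gas phase, in electronic energy, between the separate, relaxed molecules of the two sides, a 15.5 kcal/mol reaction energy at PBE0-D3(BJ)/def2-TZVP//B3LYP-D3(BJ)/def2-SVP in the gas phase, in electronic energy, between the separate, relaxed molecules of the two sides and a 19.7 kcal/mol reaction energy at ωB97X-D/def2-SVP//B3LYP-D3(BJ)/def2-SVP in the gas phase, in electronic energy, between the separate, relaxed molecules of the two sides.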